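`O=[N+]([O-])c1ccc([C:3]#[N+:9][O-:8])cc1.CC/[CH:4]=[CH:7]/C=O`

What has to be made here, and what has to give way? Two bonds form: C3-C4 forms between the nitrile oxide carbon and the alkene carbon that bears the ethyl group, and O8-C7 forms between the oxide oxygen and the alkene carbon that bears the aldehyde group. The partners are `O=[N+]([O-])c1ccc([C:3]#[N+:9][O-:8])cc1` and `CC/[CH:4]=[CH:7]/C=O`, and the product is `CC[C@@H:4]1[C:3](c2ccc([N+](=O)[O-])cc2)=[N:9][O:8][C@H:7]1C=O`. As drawn, C3-N9 drops to a double bond and C4-C7 drops to a single bond. The product holds a ring of five atoms, made of C3, C4, C7, O8 and N9, with the nitrophenyl group still on C3.

The drawing tells which atoms end up joined. It is silent on three things. Where on the path does the energy reach its top? How high is that top? Do the two new bonds change as a pair, or one after the other?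

None of these can be asked without fixing the terms. For the energies, energies are given in electronic energy at B3LYP-D3(BJ)/def2-SVP in the gas phase, unless something else is named, and a barrier is counted from the complex of the two partners. For the bonds, by bond order is meant the Wiberg bond order in the IAO basis, by charge the IAO charge.

The place to look at is the top of the path, where the reacting atoms form a ring of five atoms, with the aldehyde carbonyl group s-cis to the reacting C4-C7 double bond. What has to be known there is how much distance still separates C3 from C4 and O8 from C7, and how much bonding each pair already carries. In the calculation, at 32% of the stretch of the path in which the bonds change the electronic energy at B3LYP-D3(BJ)/def2-SVP in the gas phase is 15.9 kcal/mol above the complex of the two partners, with C3-C4 at 2.16 Å (bond order 0.33), O8-C7 at 2.40 Å (0.18).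

How high is the climb, then, when named as a barrier? The optimised structures yield a barrier in electronic energy above the complex of the two partners at B3LYP-D3(BJ)/def2-SVP in the gas phase that comes to 15.9 kcal/mol. A sceptic asks at once whether one method is to be trusted alone. A second energy on the same geometries leads to a barrier in electronic energy above the complex of the two partners at ωB97M-V/def2-TZVP//B3LYP-D3(BJ)/def2-SVP in the gas phase that comes to 18.5 kcal/mol.

Next comes the far end of the path. What to look at there is whether both contacts have reached the lengths of ordinary single bonds in a ring, and where the energy stands relative to the complex from which the count began. Computed for that end, at 99% of the stretch of the path in which the bonds change the electronic energy at B3LYP-D3(BJ)/def2-SVP in the gas phase is 23.1 kcal/mol below the complex of the two partners, with C3-C4 at 1.55 Å (bond order 0.96), O8-C7 at 1.58 Å (0.84).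

One question is still open, and two points alone do not speak to it: the sequence of the two new bonds over the whole stretch. That calls for the course of each bond order along the path, followed from one end to the other. As for the sequence, along the path C3-C4 changes before O8-C7.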